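`CC[C:8]#[N+:6][S-:5].CCC[C:4]#[N:2]`

Bonds to make: C8-N2 and S5-C4, in `CC[C:8]#[N+:6][S-:5].CCC[C:4]#[N:2]>>CCC[c:4]1[s:5][n:6][c:8](CC)[n:2]1`. Nothing is drawn as breaking outright: C8-N6 and N2-C4 are triple bonds on the left and ring bonds on the right. The step drawn here, read from left to right, is a 1,3-dipolar cycloaddition of a nitrile sulfide to a cyano group. Partner A is `CC[C:8]#[N+:6][S-:5]`, which bears S5, N6 and C8, and partner B is `CCC[C:4]#[N:2]`, which bears N2 and C4.

Reading the drawing: an ethyl group sits on C8 and a propyl group on C4, so each new bond reaches a carbon that carries an alkyl chain. The product is a five-membered ring of one sulfur, two nitrogens and two carbons.

Open points to work through in order. Does one new bond run ahead of the other, or do they come along evenly? Where does the saddle point lie between the two ends? Which partner gives electrons? How high is the climb, what does it cost to bend each partner into shape, and where does the step end?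

Geometry goes first. The saddle point has a single imaginary frequency of 327i cm-1, and its two forming bonds show lengths of 2.05 Å for C8-N2 and 2.64 Å for S5-C4 at the transition state. Lengths alone compare badly across different atom pairs, so bond orders are needed too. By bond order is meant the Wiberg bond order in the IAO basis, by charge the IAO charge. The new bonds stand at a bond order of 0.30 for C8-N2 at the transition state and a bond order of 0.26 for S5-C4, and the two old triple bonds at a bond order of 2.23 for C8-N6 and a bond order of 2.58 for N2-C4. At the transition state, C8-N2 and S5-C4 are about equally far along. For the whole path, along the path the bonds change in one stage. The two forming bonds have made 23% of their change in bond order on average at the transition state, and the transition state is early.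

Now the electrons. Partner A has given up 0.04 e of charge at the transition state, and partner B has taken up 0.04 e of charge at the transition state. On the frontier orbitals, the gap from the HOMO of partner B to the LUMO of partner A at B3LYP-D3(BJ)/def2-SVP, 8.6 eV, is larger than the gap from the HOMO of partner A to the LUMO of partner B at B3LYP-D3(BJ)/def2-SVP, 6.4 eV.

Then the energies. Here the level is B3LYP-D3(BJ)/def2-SVP in the gas phase, energies are told in electronic energy and a barrier is measured from the complex of the two partners, save where something else is named. The climb comes out as a 15.3 kcal/mol barrier above the complex of the two partners, in electronic energy at B3LYP-D3(BJ)/def2-SVP in the gas phase. The count from the other zero gives a 3.7 kcal/mol barrier above the separated molecules, in electronic energy at B3LYP-D3(BJ)/def2-SVP in the gas phase. The depth of the complex is no sharp number here: in a double-zeta basis close partners borrow each other's basis functions, and that lowers both the complex and the transition state by a few kcal/mol against the separated molecules.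

What does the bending cost? The electronic distortion energy of partner B at B3LYP-D3(BJ)/def2-SVP in the gas phase, 5.7 kcal/mol, is smaller than that of partner A, 16.5 kcal/mol. Between the bent partners the calculation has an electronic interaction energy of -18.5 kcal/mol between the two distorted partners at the transition state at B3LYP-D3(BJ)/def2-SVP in the gas phase.

And with a continuum around the molecules? At B3LYP-D3(BJ)/def2-SVP, in electronic energy, the SMD (solvation model based on density) continuum model of acetonitrile in place of the gas phase raises the barrier, counted from the separated molecules, by 6.1 kcal/mol. For the other medium, at B3LYP-D3(BJ)/def2-SVP, in electronic energy, the SMD (solvation model based on density) continuum model of toluene in place of the gas phase raises the barrier, counted from the separated molecules, by 3.4 kcal/mol.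

Last open point, the end of the step: the ring lies at a reaction energy that comes to -39.0 kcal/mol between the minima at the two ends of the path, in electronic energy at B3LYP-D3(BJ)/def2-SVP in the gas phase.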